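Start with the groups next to the metal, which you can read off this step: `[Pd:1]([Br:6])([C@H:2](C(=O)OC)[CH2:3]c1c[nH]c(C(N(CC2CCC2)Cc2ccc(OC)cc2)=O)c1)<-[C:5]1N(CCN1c1c(cc(C)cc1C)C)c1c(cc(C)cc1C)C>>[PdH:1]<-1(<-[C:5]2N(CCN2c2c(C)cc(cc2C)C)c2c(cc(C)cc2C)C)(<-[CH:3](c2c[nH]c(c2)C(N(CC2CCC2)Cc2ccc(cc2)OC)=O)=[CH:2]1C(OC)=O)[Br:6]`

What does Pd1 carry? In the starting complex Pd1 bears a dimesityl imidazolidinylidene carbene and bromide. Pd1 also holds C2, which bears a methyl ester, and C3 beside it bears a pyrrole ring with an amide on it. The step is the loss of a beta hydrogen from a palladium alkyl to the metal. An arrow in the drawing marks a ligand atom that lends electrons to the metal, and arrows from neighbouring carbons stand for one side-on hold. Both energies and geometries rest on OrbMol v2, a neural network potential. At the start H3 and C3 are held by Pd1 in an agostic contact, which the drawing leaves out. Which bonds change? In the drawing Pd1-H3 forms while C3-H3 breaks; C3 joins Pd1 as part of the bound alkene. The bound alkene ends with its two groups on one side of the double bond. At the start C2 stands across Pd1 from C5, at the end the former H3 from Br6; forms with the ligands rearranged were not computed. This is one step of the cycle, from a complex treated as already formed.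

A forecaster, given the drawing, the type of step and a note on the start, and no number, reasoned that the agostic start had already paid much of the cost of approach, for no ligand had to leave and only a short slide of H3 from C3 onto the metal remained. It judged that C2, opposite the strongly donating carbene, held a weak, long bond to Pd1, and that the ester made this carbon a soft donor, easily released, which helped the change from alkyl to side-on alkene. The electron-rich pyrrole on C3, it reasoned, could steady the positive charge growing as hydride left, pulling the barrier down further. Against this it set the ester, which made the alkyl a poorer donor and the alkene a poor partner for a neutral metal bearing bromide. It took the end form to be somewhat uphill, and so placed the saddle point fairly late, with H3 already almost a true hydride on Pd1 and C3-H3 well stretched. The mesityl rings, it thought, crowded both ends about equally, and it settled on a small barrier.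

What did the calculation find for the travelling hydrogen? C3-H3 moves from 1.22 Å before the step to 1.66 Å in the transition structure, and the guess for C3-H3 at the saddle, 1.50 Å, ended up 0.16 Å too short. Pd1-H3 moves from 1.56 Å in the transition state to 1.54 Å after the step, and on Pd1-H3 at the transition state the forecaster gave 1.60 Å, which is 0.04 Å too long. The angle C3-H3-Pd1 is 88° at the saddle point and 71° after the step. Now look at the frame around it. Pd1-C3 is 2.28 Å before the step and 2.24 Å at the saddle, and Pd1-C2 comes to 2.13 Å at the transition state, against 2.04 Å before the step and 2.23 Å after the step. At the transition state C2-C3 is 1.41 Å; it is 1.49 Å before the step and 1.37 Å after the step. Pd1-Br6 runs from 2.45 Å before the step to 2.50 Å at the saddle point and to 2.55 Å after the step. OrbMol v2 aims to copy ωB97M-V/def2-TZVPD, and a small network taught at that level on similar steps corrected its electronic energies. At the transition state Pd1-C5 stands at 2.03 Å; it is 2.08 Å before the step and 1.99 Å after the step. Barriers start from the first minimum, as gas-phase electronic energy, if nothing else is said. This step carries an activation barrier of 1.9 kcal/mol in electronic energy. A single starting conformer stands behind the barrier. How did the forecast fare? On the barrier in electronic energy the forecaster gave 6.0 kcal/mol, which is 4.1 kcal/mol too high. The step also carries an activation barrier of 1.1 kcal/mol in free energy (298 K, one atmosphere, low modes treated after Grimme). The correction enters the electronic energy only, and the thermal terms are the potential's own. Electronic energies include no zero-point energy, and a hydrogen moves in this step. Where does the step end? Counted from the start, the final form is 1.0 kcal/mol lower in electronic energy, and in free energy at 298 K, end minus start is -0.6 kcal/mol. One barrier of the step, forward or back, lies near the method's error.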